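`[H]/N=[C:1](\N)[N:3](O)CC.[CH4:7]`

How high a barrier does methane face in this exchange at C1, and what does the transition state look like?

The forecaster thought that nothing polar would help here, with methane offering no acidic hydrogen and no lone pair. It reasoned that methane could not bind to C1 and lose its proton in a separate stage. It pictured the carbon of methane moving toward C1 and one of its hydrogens leaning toward N3 in one compact cyclic arrangement. The forecaster expected the barrier to come from the strength and directionality of H7-C7 and from poor overlap at the migrating hydrogen. It argued that the two other nitrogens on C1 would push electron density into that carbon and make it a poor acceptor, but it was mistaken about the imine nitrogen, which pulls density from C1. The forecaster judged the exchange to be near neutral in energy. It concluded that the transition state should sit about midway. H7 should stand nearly equidistant between C7 and N3, with H7-C7 stretched beyond its normal length and N3-H7 still long. It guessed a figure for the barrier and for each of those two lengths.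

Now let us name the players. Partner A is `[CH4:7]`, which bears H7 and C7, and partner B is `[H]/N=[C:1](\N)[N:3](O)CC`, which bears C1 and N3. Two bonds form, C7-C1 and N3-H7, and two break, H7-C7 and N3-C1. The reacting atoms make a ring of four atoms at the transition state.

With the ring in view, we can ask how high the climb is. What follows is electronic energy at ωB97M-V/def2-TZVP on geometries from B3LYP-D3(BJ)/def2-SVP in the gas phase wherever nothing else is named, with each barrier counted from the complex of the two partners. Keeping the structures of the saddle point and of the minima on both sides as B3LYP-D3(BJ)/def2-SVP gave them, the barrier in electronic energy above the complex of the two partners in the gas phase is 77.1 kcal/mol at B3LYP-D3(BJ)/def2-SVP, 80.3 kcal/mol at M06-2X/def2-TZVP and 79.4 kcal/mol at ωB97M-V/def2-TZVP. The blind forecast of 76.0 kcal/mol for the barrier in electronic energy above the complex of the two partners at ωB97M-V/def2-TZVP//B3LYP-D3(BJ)/def2-SVP in the gas phase came out 3.4 kcal/mol too low.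

Next, what does each partner pay to reach that saddle point? The electronic distortion energy of partner A at B3LYP-D3(BJ)/def2-SVP in the gas phase, 77.4 kcal/mol, is larger than that of partner B, 25.7 kcal/mol. Set beside that cost, the calculation has an electronic interaction energy of -26.1 kcal/mol between the two distorted partners at the transition state at B3LYP-D3(BJ)/def2-SVP in the gas phase.

Before we follow the electrons, one convention. Bond orders are Wiberg bond orders in the IAO basis and charges are IAO charges, at B3LYP-D3(BJ)/def2-SVP. Charge does move between the partners: partner A has taken up 0.23 e of charge at the transition state, and partner B has given up 0.23 e of charge at the transition state. On methane, the path carries a charge of -0.54 e on C7 at the reactant end of the path and then a charge of -0.79 e on C7 at the transition state. Its hydrogen H7 carries a charge of 0.14 e on H7 at the reactant end of the path and then a charge of 0.28 e on H7 at the transition state. For the orbitals, the gap from the HOMO of partner B to the LUMO of partner A at B3LYP-D3(BJ)/def2-SVP, 8.0 eV, is smaller than the gap from the HOMO of partner A to the LUMO of partner B at B3LYP-D3(BJ)/def2-SVP, 11.3 eV.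

Now the geometry, bond by bond, and let us take the hydrogen's two bonds in turn. The bond that breaks on methane has H7-C7 at 1.10 Å at the reactant end of the path and then H7-C7 at 1.83 Å at the transition state. The forecast of 1.38 Å for H7-C7 came out 0.45 Å too short. For the new bond on N3, the path offers N3-H7 at 1.02 Å at the product end of the path and, at the saddle point, N3-H7 at 1.09 Å at the transition state. The forecast of 1.32 Å for N3-H7 came out 0.23 Å too long. The new bond at C1 stands at C7-C1 at 2.41 Å, against C7-C1 at 1.50 Å at the product end of the path. The breaking bond at C1 stands at N3-C1 at 1.53 Å at the transition state, against N3-C1 at 1.40 Å at the reactant end of the path.

How far has each bond come in bond order? H7-C7 stands at 83% of its change in bond order at the transition state, and N3-H7 stands at 74% of its change in bond order. C7-C1 stands at 25% of its change in bond order, and N3-C1 stands at 23% of its change in bond order. Along the path H7-C7 and N3-H7 change together, and along the path C7-C1 changes before N3-C1.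

That leaves the overall look of the saddle point. The path runs in one stage. On average the four forming and breaking bonds stand at 52% of their change in bond order at the transition state. The blind forecast that the transition state would be central holds: the saddle point is central.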